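`CO[C:3](=[CH2:9])[O:2][CH2:4]/[CH:5]=[CH:8]/C1OCCO1>>CO[C:3]([CH2:9][C@@H:8](C1OCCO1)[CH:5]=[CH2:4])=[O:2]`

`CCC(=O)/[CH:8]=[CH:5]/[CH2:4][O:2][C:3](OC)=[CH2:9]>>CCC(=O)[C@H:8]([CH2:9][C:3](OC)=[O:2])[CH:5]=[CH2:4]`

The two reactions shown share their class: either one, taken from left to right as drawn, is a Claisen-type [3,3]-sigmatropic rearrangement of an allyl vinyl or allyl aryl ether, sulfide or amine.

The two reactions differ in one group, on C8: the 1,3-dioxolan-2-yl member carries a 1,3-dioxolan-2-yl ring there, and the propanoyl member a propanoyl group. On the left-hand side of each stands an ether: O2 links C4 to C3, C3 also bears a methoxy group and the methylene end C9, C4 is joined to C5, and C5 to C8. On the right-hand side stands a methyl ester: C9 connects the ester carbon C3 to C8, and C8 bears a vinyl group made up of C5 and C4. C9-C8 is a new bond on the right-hand side, and O2-C4 is lost. C3-O2 rises to a double bond, and C4-C5 rises to a double bond. C9-C3 drops to a single bond, and C5-C8 drops to a single bond. The changed group sits directly on C8 on both sides, on an atom whose bonds change: on the left C8 is an alkene carbon, and on the right it is a saturated carbon carrying the new bond. In the propanoyl member the group's carbonyl carbon is attached to C8; in the 1,3-dioxolan-2-yl member the ring carbon between the two oxygens is.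

A reaction energy is, for both members, the difference between the reactant and the product, each at its lowest located minimum, left-hand side subtracted from right-hand side; what is compared throughout is the electronic reaction energy in the gas phase; structures are not part of the comparison: reactants and products are those optimised at B3LYP-D3(BJ)/def2-SVP for both levels; which member has the lower, that is the more negative, reaction energy is said only for differences above 1.0 kcal/mol.

The 1,3-dioxolan-2-yl member's reaction energy at M06-2X/def2-TZVP amounts to -34.6 kcal/mol, the propanoyl member's to -33.5 kcal/mol; the difference comes to 1.1 kcal/mol, and the lower value belongs to the 1,3-dioxolan-2-yl member.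

For the reaction energy at ωB97M-V/def2-TZVP the calculation returns -37.7 kcal/mol for the 1,3-dioxolan-2-yl member and -36.4 kcal/mol for the propanoyl member, so that the 1,3-dioxolan-2-yl member lies 1.3 kcal/mol lower.

The difference, the propanoyl member's reaction energy less the 1,3-dioxolan-2-yl member's, is itself a reaction energy: that of a formal exchange, the propanoyl member's reaction run forwards and the 1,3-dioxolan-2-yl member's run backwards.

Putting ωB97M-V/def2-TZVP in place of M06-2X/def2-TZVP shifts the 1,3-dioxolan-2-yl member's reaction energy by -3.1 kcal/mol and the propanoyl member's by -2.9 kcal/mol; that takes the difference from +1.1 kcal/mol to +1.3 kcal/mol: a change of 0.2 kcal/mol.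

For this class the count runs over 1,459 pairs, which draw on 1,490 reactions: 0.3 kcal/mol is the median size of a difference's change, 2.6 kcal/mol that of a reaction energy's shift; in eight pairs out of ten the change is 0.5 kcal/mol or less; of 1,037 pairs with a lower member at M06-2X/def2-TZVP, that member is still the lower at ωB97M-V/def2-TZVP in 982, the other one in none, and the call is too close in 55; that count includes this pair.

Looking ahead to the next pair of this class, no correction is applied: the difference at M06-2X/def2-TZVP is taken over at ωB97M-V/def2-TZVP, and eight times out of ten that misses by 0.5 kcal/mol or less; in 982 of the 1,037 ranked pairs the lower member stays the same; for a single reaction energy the median shift is 2.6 kcal/mol, two times the difference's 0.3 kcal/mol or more; the counts compare one setting with the other and give no verdict on either level.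

For this pair the rule is off by 0.2 kcal/mol, a miss within the 0.5 kcal/mol that covers eight pairs in ten; the 1,3-dioxolan-2-yl member stays the lower member, at M06-2X/def2-TZVP and at ωB97M-V/def2-TZVP.

How often such an estimate holds was counted on some computed cases of the class; for further cases it may hold less often.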